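`C[N:6]1[C:8](=O)[CH:2](C)[CH:3]1C`

The bonds that have to be made and broken lie among C2, C3, N6 and C8 in `C[N:6]1[C:8](=O)[CH:2](C)[CH:3]1C>>C/[N:6]=[CH:3]\C.C[CH:2]=[C:8]=O`. A class here gathers steps in which the same bonds change; in this step a carbon-carbon bond breaks, a carbon-nitrogen bond breaks, a carbon-carbon single bond becomes a double bond and a carbon-nitrogen single bond becomes a double bond; its fellow members are steps that start from one molecule, from two public data sets, recomputed here. In the steps of one class the same bonds change and the same ones share an atom; the members have at most 9 non-hydrogen atoms. The reactant is a beta-lactam, a four-membered cyclic amide whose ring runs from N6 through C8, C2 and C3 back to N6. N6 bears a methyl group, C8 bears the carbonyl oxygen, and C2 and C3 each bear one hydrogen and one methyl group. Two ring bonds break, C3-C2 and N6-C8, and they share no atom, so the ring comes apart into two molecules. The remaining ring bonds are the ones that change order: C2-C8 rises to a double bond and C3-N6 rises to a double bond. One product is an imine, its new double bond joining C3, which bears a hydrogen and a methyl group, to N6, which bears a methyl group; the two methyl groups are drawn on the same side of that double bond. The other product is methylketene, its new double bond joining C2, with a hydrogen and a methyl group, to C8, which now bears two double bonds, one to C2 and one to the oxygen. The two barriers told here count from the minimum at the reactant end of the path; in this class one molecule passes through the saddle point; all at B3LYP-D3(BJ)/def2-SVP in the gas phase, the geometries and harmonic frequencies too. The zero-point energy is the vibrational energy left at absolute zero; the saddle point's share less the starting point's is added to the electronic barrier. This step has an electronic barrier of 66.3 kcal/mol; with zero-point energy it stands at 62.8 kcal/mol: a correction of -3.5 kcal/mol. Counted over 77 of the class's steps, the correction has a median of -3.1 kcal/mol; the middle four fifths reach from -3.9 kcal/mol to -1.9 kcal/mol; the step told here lies inside that range. Taking 3.1 kcal/mol off the electronic barrier of each of these steps gave the one with zero-point energy to within 1.2 kcal/mol in at least four cases in five: the margin to keep. On this step the rule predicts 63.2 kcal/mol, the calculation finds 62.8 kcal/mol, 0.4 kcal/mol away, inside the margin.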